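Let us put the two partners on the board and read them before we touch anything. On one side stands the bromofuran, `Br[c:4]1[cH:8][cH:1]o[cH:2]1`: oxygen joins C1 and C2, bromine sits on C4 next to C2, and C8 links C4 to C1. On the other side stands the imine `FC(F)(F)/[N:3]=[CH:6]/c1ccccc1`, with phenyl on C6 and a trifluoromethyl group on N3. The second member uses `N#CC/[N:3]=[CH:6]/c1ccccc1`, the same imine with a cyanomethyl group on N3.

We draw the step for the trifluoromethyl member: `Br[c:4]1[cH:8][cH:1]o[cH:2]1.FC(F)(F)/[N:3]=[CH:6]/c1ccccc1>>FC(F)(F)[N:3]1[C@H:1]2O[C@H:2]([C:4](Br)=[CH:8]2)[C@@H:6]1c1ccccc1`. Two bonds form, C2-C6 and C1-N3, and the oxygen ends up as a bridge between C1 and C2. C6-N3, C1-C8 and C2-C4 drop to single bonds and C4-C8 rises to a double bond. The group we vary stands on an atom that gains a bond. In the trifluoromethyl member a carbon bearing three fluorines is bonded straight to N3; in the cyanomethyl member a methylene stands between N3 and the cyano group.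

The forecaster reasoned that the trifluoromethyl group would drain density from N3 and the imine pi system directly. It reasoned that the methylene would insulate the cyano group and leave only a weaker pull. That direct pull should make the carbon-nitrogen double bond a better acceptor toward the furan. The forecaster expected the trifluoromethyl member to have the lower barrier, and it guessed a definite gap between the two barriers.

Unless something else is named, an energy here is an electronic energy at ωB97M-V/def2-TZVP on geometries from B3LYP-D3(BJ)/def2-SVP in the gas phase and a barrier is counted from the separated molecules. The blind forecast that the trifluoromethyl member would have the lower barrier holds: the barrier in electronic energy above the separated molecules at ωB97M-V/def2-TZVP//B3LYP-D3(BJ)/def2-SVP in the gas phase for the trifluoromethyl member, 23.1 kcal/mol, is lower than that for the cyanomethyl member, 28.7 kcal/mol. As for the size of the gap, the blind forecast of 3.0 kcal/mol for the gap by which the trifluoromethyl member would lie below the other, both barriers taken in electronic energy above the separated molecules at ωB97M-V/def2-TZVP//B3LYP-D3(BJ)/def2-SVP in the gas phase, came out 2.6 kcal/mol too small. Written as a difference, the barrier in electronic energy above the separated molecules at ωB97M-V/def2-TZVP//B3LYP-D3(BJ)/def2-SVP in the gas phase of the cyanomethyl member lies 5.6 kcal/mol above that of the trifluoromethyl member.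

Now we go to the saddle points and look at each bond in turn. To follow them we fix a yardstick: by bond order is meant the Wiberg bond order in the IAO basis, at B3LYP-D3(BJ)/def2-SVP. We begin at N3, where the group sits, with the bond that N3 gains. The share of its change in bond order that C1-N3 has made at the transition state of the cyanomethyl member, 57%, is larger than that at the transition state of the trifluoromethyl member, 37%. Then we walk across the imine to C6 and the bond that joins it to C2. The share of its change in bond order that C2-C6 has made at the transition state of the trifluoromethyl member, 60%, is larger than that at the transition state of the cyanomethyl member, 46%. Now the two bonds inside the trifluoromethyl member. At the transition state of the trifluoromethyl member, C1-N3 is less advanced than C2-C6.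

We take the pair as a whole next, averaging over both forming bonds. The mean share of their change in bond order that the two forming bonds have made at the transition state of the trifluoromethyl member, 49%, and that at the transition state of the cyanomethyl member, 51%, are about the same. How evenly do the two bonds change in each member? The synchronicity at the transition state of the cyanomethyl member, 0.89, is larger than that at the transition state of the trifluoromethyl member, 0.76. Where does each saddle point stand on the path? The transition state is central in both members. And where does the step end, once the ring has closed? The reaction energy in electronic energy between the separate, relaxed molecules of the two sides at ωB97M-V/def2-TZVP//B3LYP-D3(BJ)/def2-SVP in the gas phase for the trifluoromethyl member, -6.2 kcal/mol, is lower than that for the cyanomethyl member, -3.3 kcal/mol.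

Back to the bond on N3: does the share of its change in bond order that C1-N3 has made go along with the barrier?

In this pair the lower barrier in electronic energy above the separated molecules at ωB97M-V/def2-TZVP//B3LYP-D3(BJ)/def2-SVP in the gas phase goes with the smaller share of its change in bond order that C1-N3 has made at the transition state.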